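Exam question: for `[CH2:6]=[CH:11]/[C:8](Br)=[CH:4]\[CH:5]=[CH:3]/[CH3:1]`, a bromotriene with a methyl group at one end of its chain, which of two hydrogen shifts has the lower barrier, and what sets their transition states apart?

Both paths begin from this one structure, and both take H1 off the methyl carbon C1. They differ in the carbon that receives it. The chain runs C1, C3, C5, C4, C8, C11, C6, with the bromine on C8 and the vinyl group made up of C11 and C6.

The one-five hydrogen shift to Z-alkene is drawn as `C=C/[C:8](Br)=[CH:4]\[CH:5]=[CH:3]/[CH3:1]>>C=C[C@H:8](Br)/[CH:4]=[CH:5]\[CH:3]=[CH2:1]`. H1-C1 breaks and H1-C8 forms. Along the chain, C1-C3 rises to a double bond, C3-C5 drops to a single bond, C5-C4 rises to a double bond and C4-C8 drops to a single bond. C8 ends with four single bonds, to bromine, hydrogen, the vinyl group and the chain.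

The one-seven hydrogen shift to EZ-alkenes is drawn as `Br/[C:8]([CH:11]=[CH2:6])=[CH:4]/[CH:5]=[CH:3]\[CH3:1]>>Br[C:8](=[CH:11]/[CH3:6])/[CH:4]=[CH:5]\[CH:3]=[CH2:1]`. Here H1-C1 breaks and H1-C6 forms, at the other end of the chain. C1-C3, C3-C5, C5-C4 and C4-C8 change as in the one-five shift. Then C8-C11 rises to a double bond and C11-C6 drops to a single bond. C6 ends as a new methyl group, and the bromine stays on a doubly bonded carbon.

Three things are open. How far has the transfer of H1 come at each transition state? How high is each barrier above the shared starting structure? What differs between the two saddle points?

By bond order is meant the Wiberg bond order in the IAO basis, by charge the IAO charge, at B3LYP-D3(BJ)/def2-SVP. H1-C8 stands at 47% of its change in bond order at the transition state of the one-five hydrogen shift to Z-alkene path, and H1-C1 and H1-C8 are about equally far along at the transition state of the one-five hydrogen shift to Z-alkene path. Now the other receiving carbon, C6. H1-C6 stands at 48% of its change in bond order at the transition state of the one-seven hydrogen shift to EZ-alkenes path, and at the transition state of the one-seven hydrogen shift to EZ-alkenes path, H1-C1 and H1-C6 are about equally far along. Setting the two paths side by side, the transition state is central in both paths.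

Next come the energies, counted from the one starting structure. The setting, unless another is named: electronic energy, ωB97M-V/def2-TZVP//B3LYP-D3(BJ)/def2-SVP, the gas phase, with a barrier measured from the reactant at its lowest located minimum. Between the two shifts, from the one-five hydrogen shift to Z-alkene path to the one-seven hydrogen shift to EZ-alkenes path the barrier in electronic energy above the reactant at its lowest located minimum at ωB97M-V/def2-TZVP//B3LYP-D3(BJ)/def2-SVP in the gas phase goes down by 12.9 kcal/mol, from 41.6 kcal/mol to 28.7 kcal/mol. On these figures, the one-seven hydrogen shift to EZ-alkenes path is favoured over the one-five hydrogen shift to Z-alkene path, of the paths computed.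

What separates the two saddle points? Turning to the departing hydrogen and the carbon it departs from, the two paths are about the same in the share of its change in bond order that H1-C1 has made, the charge on H1 and the charge on C1, all at the transition state. The receiving carbons are different atoms, and each bears its own charge: the calculation has -0.10 e on C8 at the transition state of the one-five hydrogen shift to Z-alkene path, and -0.33 e on C6 at the transition state of the one-seven hydrogen shift to EZ-alkenes path.

How do the two products stand against the reactant? For these end points, the reaction energy in electronic energy between the reactant and the product, each at its lowest located minimum at ωB97M-V/def2-TZVP//B3LYP-D3(BJ)/def2-SVP in the gas phase on the one-seven hydrogen shift to EZ-alkenes path, 0.2 kcal/mol, is lower than that on the one-five hydrogen shift to Z-alkene path, 4.4 kcal/mol.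

And what do the barriers come to at the level used for the geometries? The barrier in electronic energy above the reactant at its lowest located minimum at B3LYP-D3(BJ)/def2-SVP in the gas phase on the one-seven hydrogen shift to EZ-alkenes path, 22.9 kcal/mol, is lower than that on the one-five hydrogen shift to Z-alkene path, 39.7 kcal/mol.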